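Look at this step with me: `[O:2]=[CH:4]c1cn(nn1)-c1c2ccc(cc2ncc1)Cl.[C:1](=O)([OH:10])[C@@H]1CCC[N:8]1/[CH:5]=[CH:11]\C>>C1CC[C@@H]([C:1]([O-:10])=O)/[N+:8]1=[CH:5]/[C@@H:11]([C@H:4]([OH:2])c1cn(nn1)-c1ccnc2c1ccc(c2)Cl)C`. The forecaster thought of the carboxylic acid of the proline unit straight away: it should act as an internal proton donor.

What can you read off the drawing yourself? C4 is the aldehyde carbon, joined to a triazole ring. C11 carries the methyl group, and its partner C5 is bonded to N8 of the five-membered proline ring. C4-C11 forms, O2-H10 forms and H10-O10 breaks, so two bonds form and one breaks. In the product, N8 carries a formal plus charge, O10 a formal minus charge, and O2 is a hydroxyl oxygen.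

In kind, the step is an addition of a proline enamine to an aldehyde.

How high should the barrier be? The forecaster pictured C11 attacking C4 with H10 moving from O10 to O2 in one cyclic transition state. It reasoned that the triazole ring and its electron-poor quinoline would make C4 more electrophilic, and that this should lower the barrier. The forecaster argued that the gas phase would give no stabilisation for the charge separation of a zwitterionic product. It reasoned that H10 should move along with the forming carbon-carbon bond to keep that charge in check. It also expected the cyclic arrangement to add a cost. From these opposing thoughts the forecaster inferred a figure for the barrier.

And the geometry? For C4-C11 the forecaster argued from the activated aldehyde and the zwitterionic product, and it guessed a length from them. For H10-O10 it reasoned that O2 would turn strongly basic as the carbon-carbon bond formed, so the proton should have begun to leave the carboxyl group. It guessed a stretched H10-O10, clearly longer than a normal acid hydroxyl bond.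

Now you can set all of that beside the calculation. Coordinates and energies rest on a neural network potential named OrbMol v2. Gas-phase electronic energy is meant, measured from the two partners' complex.

How high is the step? The calculation arrives at a barrier of 12.1 kcal/mol. The blind guess of 11.0 kcal/mol for the barrier was 1.1 kcal/mol too low. The step as drawn has a reaction energy of -2.6 kcal/mol from one end of the path to the other. Just one starting arrangement and conformer of the partners was followed.

What does the transition state look like? Wiberg bond orders were computed with GFN2-xTB. For the three bonds on your list, you find a C4-C11 bond order of 0.45 in the transition state, an O2-H10 bond order of 0.28 and an H10-O10 bond order of 0.55. The enamine part shows a C5-C11 bond order of 1.33 and an N8-C5 bond order of 1.43. On the two oxygens you read an O2-C4 bond order of 1.37 and an O10-C1 bond order of 1.27.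

Back to lengths, and to the new carbon-carbon bond. The optimised saddle point has a C4-C11 length of 1.94 Å in the transition state. The forecast of 2.05 Å for C4-C11 proved 0.11 Å too long. Compare C4-C11 at 1.57 Å at the path's end.

Where is the proton? On the O2 side, the saddle point has an O2-H10 distance of 1.35 Å at the transition state, and you can set beside it O2-H10 at 0.99 Å at the path's product end. O2-H10 in the transition state, 1.35 Å, is longer than H10-O10, 1.10 Å. On the O10 side, compare H10-O10 at 0.98 Å at the start of the path with H10-O10 at 1.10 Å at the saddle. The forecast of 1.15 Å for H10-O10 ended up 0.05 Å too long. The potential was trained to match ωB97M-V with def2-TZVPD. The energy of the saddle point was lowered by three tenths of a kcal/mol, a correction fitted to DFT on related steps. Electronic energies contain no zero-point energy, while a hydrogen moves in this step.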